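Start with the bonds that have to be made and broken, and read them by their atom labels off this reaction: `NC[CH:1]=[O:5].C[C:9](C)([CH3:8])[CH3:3]>>C[C:9](C)=[CH2:8].NC[CH:1]([OH:5])[CH3:3]`. This step is classed by the bonds that change in it: a carbon-carbon bond forms, a hydrogen-oxygen bond forms, a carbon-carbon bond breaks, a carbon-hydrogen bond breaks, a carbon-carbon single bond becomes a double bond and a carbon-oxygen double bond becomes a single bond; the other members are steps that start from two molecules, taken from a public data set and computed anew, that share this pattern. In the steps of one class the same bonds change and the same ones share an atom; the members have at most 10 non-hydrogen atoms. Which molecules are these? On one side stands aminoacetaldehyde, `NC[CH:1]=[O:5]`, an aldehyde: its carbon C1 bears O5 by a double bond, one hydrogen and an aminomethyl group, whose nitrogen stands one carbon away from C1. On the other side stands neopentane, `C[C:9](C)([CH3:8])[CH3:3]`: its central carbon C9 bears four methyl groups, of which two carry labels, C3 and C8, and H8 is one of the three hydrogens on C8. What has to happen at these atoms? C9-C3 breaks and C3-C1 forms, which hands the methyl group C3 from C9 to C1. C8-H8 breaks and H8-O5 forms, which hands H8 from C8 to O5. C1-O5 drops to a single bond, and C9-C8 rises to a double bond. At the saddle point the reacting atoms form a ring of six. Isobutene, `[CH2:8]=[C:9](C)C`, is one product, with a methylene end at C8; an amino alcohol, `[CH3:3][CH:1]([OH:5])CN`, is the other, and C1 in it now bears a hydroxyl group and the methyl group C3. On geometries from B3LYP-D3(BJ)/def2-SVP throughout: electronic energies in the gas phase, with barriers from the separated molecules. Between B3LYP/def2-SVP and B3LYP-D3(BJ)/def2-SVP this step's barrier moves by -6.5 kcal/mol: from 94.9 kcal/mol to 88.4 kcal/mol. In its class, 48 steps computed alike, the same change comes to -7.3 kcal/mol in the median and to between -8.4 kcal/mol and -6.2 kcal/mol in eight of ten: this step lies inside that span. What carries over to a next step computed alike is the barrier at B3LYP/def2-SVP plus the class's median, with an allowance of 1.1 kcal/mol, as an estimate of the barrier at B3LYP-D3(BJ)/def2-SVP: in the class itself that held for eight of ten or more of the steps. This step's own barriers, 94.9 kcal/mol at B3LYP/def2-SVP and 88.4 kcal/mol at B3LYP-D3(BJ)/def2-SVP, differ by 6.5 kcal/mol; the sum with the median, 87.6 kcal/mol, is 0.8 kcal/mol off, within the allowance. This step is itself among the 48 steps counted.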